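`COC(=O)[C:9]1=[CH:5][CH:2]=[CH:8][CH2:4][S:6]1>>COC(=O)[C:9](/[CH:5]=[CH:2]\[CH:8]=[CH2:4])=[S:6]`

`O=C(C(F)(F)F)[C:9]1=[CH:5][CH:2]=[CH:8][CH2:4][S:6]1>>O=C(C(F)(F)F)[C:9](/[CH:5]=[CH:2]\[CH:8]=[CH2:4])=[S:6]`

The two reactions shown share their class: either one, taken from left to right as drawn, is a six-electron ring opening of a 2H-thiopyran, in which the bond from sulfur to the saturated ring carbon breaks, to an open-chain thiocarbonyl compound with a cis middle double bond.

The methoxycarbonyl member and the trifluoroacetyl member start from the same ring and change the same bonds. Each left-hand side holds a six-membered ring of one sulfur atom and five carbon atoms. In ring order the atoms are S6, C9, C5, C2, C8 and C4, and C4 is a methylene carbon joined to S6. Each right-hand side holds an open chain with S6 at one terminus and C4, now a terminal methylene carbon, at the other. S6-C4 breaks, and the right-hand side has no such bond. S6-C9 rises to a double bond, C2-C5 rises to a double bond and C4-C8 rises to a double bond. C5-C9 drops to a single bond and C8-C2 drops to a single bond. The one group that changes stands on C9: a methoxycarbonyl group in the methoxycarbonyl member, a trifluoroacetyl group in the trifluoroacetyl member. On the left-hand side C9 is the ring atom between S6 and C5; on the right-hand side it is the chain carbon double-bonded to S6. On each side the group therefore sits directly on an atom whose bonds change, and that atom stands next to S6, one end of the bond that breaks.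

A reaction energy is, for both members, the difference between the reactant and the product, each at its lowest located minimum, left-hand side subtracted from right-hand side; the four reaction energies are electronic energies, computed for the gas phase; reactants and products keep the structures optimised at B3LYP-D3(BJ)/def2-SVP, at whichever level their energy is computed; lower means further towards the negative; at 1.0 kcal/mol or less apart, two reaction energies are too close to call. Taken at B3LYP-D3(BJ)/def2-SVP, the reaction energy is 19.2 kcal/mol in the methoxycarbonyl member's case and 20.3 kcal/mol in the trifluoroacetyl member's; the difference comes to 1.1 kcal/mol, and the lower value belongs to the methoxycarbonyl member. At B3LYP-D3(BJ)/def2-TZVP, 19.9 kcal/mol is computed as the reaction energy of the methoxycarbonyl member, 20.4 kcal/mol as that of the trifluoroacetyl member; the two differ by 0.5 kcal/mol: too close to call. On paper, the trifluoroacetyl member's reaction forwards and the methoxycarbonyl member's backwards add up to an exchange, whose energy is the trifluoroacetyl member's reaction energy less the methoxycarbonyl member's. On going from B3LYP-D3(BJ)/def2-SVP to B3LYP-D3(BJ)/def2-TZVP the reaction energy of the methoxycarbonyl member shifts by +0.7 kcal/mol, the one of the trifluoroacetyl member by +0.1 kcal/mol; the difference between the two changes by 0.6 kcal/mol, from +1.1 kcal/mol to +0.5 kcal/mol. From 242 reactions of this class 263 pairs were formed and counted: the median shift of a reaction energy is 0.6 kcal/mol in size, the median change of a difference 0.4 kcal/mol; eight in ten differences change by 0.7 kcal/mol or less; a lower member can be named at B3LYP-D3(BJ)/def2-SVP in 222 pairs: at B3LYP-D3(BJ)/def2-TZVP the same member is lower in 216, the other in none, and the call is too close in 6; this pair was itself counted for the class. For a pair of the class that was not counted, estimate the difference at B3LYP-D3(BJ)/def2-TZVP by the one at B3LYP-D3(BJ)/def2-SVP; eight times out of ten the two lie within 0.7 kcal/mol; of the 222 ranked pairs the ranking survives in 216; one reaction energy alone shifts by 0.6 kcal/mol in the median, more than the 0.4 kcal/mol of a difference but short of double; the 0.7 kcal/mol reflects how the differences scatter, not how accurate either level is. Carried over unchanged, this pair's difference would be off by 0.6 kcal/mol, within the 0.7 kcal/mol allowed; the ranking that can be given at B3LYP-D3(BJ)/def2-SVP, with the methoxycarbonyl member lower, is too close to call at B3LYP-D3(BJ)/def2-TZVP.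

How often such an estimate holds was counted on some computed cases of the class; for further cases it may hold less often.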